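On the left of `CC(C)C[C:7](=[O:6])[Si:2](C)(C)C>>CC(C)C[C:7][O:6][Si:2](C)(C)C`, the carbonyl carbon C7 carries two groups beside O6: an isobutyl chain and a trimethylsilyl group. The step drawn here, read from left to right, is a 1,2-shift of silicon from carbon to oxygen in an acylsilane. The reactant is neutral and open-chain, with ten heavy atoms, no ring and no formal charge. C7 bears no hydrogen; its three neighbours are O6, Si2 and the methylene carbon of the chain. That methylene group stands directly next to the reacting centre, and the branch point of the isobutyl chain, a methine carbon with two methyl groups, stands one atom beyond it. O6 is terminal, bonded to C7 alone through the drawn double bond. Si2 has four neighbours: three methyl carbons and C7. Three bonds change, all among Si2, C7 and O6. Si2-C7 breaks. Si2-O6 forms. C7-O6 drops to a single bond. The isobutyl chain and the three methyl groups on Si2 pass through the step untouched, and the bond from C7 to the methylene carbon stays in place. No hydrogen changes its position, and no atom outside these three changes its neighbours. New in the product is the silicon-oxygen link: O6 now bears C7 and Si2 through single bonds, Si2 has O6 in the place of C7 among its four neighbours, and C7 carries two substituents, O6 and the chain, as a neutral divalent carbon, a carbene centre. Geometries from B3LYP-D3(BJ)/def2-SVP; on them electronic energies in the gas phase, barriers from the reactant at its lowest located minimum. Between B3LYP-D3(BJ)/def2-SVP and ωB97M-V/def2-TZVP this step's barrier moves by -7.2 kcal/mol: from 37.0 kcal/mol to 29.8 kcal/mol. Eight of ten of the 41 steps of its class computed alike show a move between -7.7 kcal/mol and -6.7 kcal/mol, with a median of -6.8 kcal/mol: this step lies inside that span. What to allow for on a next step of this class computed alike: 0.9 kcal/mol around the barrier at B3LYP-D3(BJ)/def2-SVP with the class's median added, as in eight of ten or more of these steps. For this step too the sum came within the allowance: 30.2 kcal/mol, 0.4 kcal/mol from its barrier at ωB97M-V/def2-TZVP; taken as it is, the barrier at B3LYP-D3(BJ)/def2-SVP misses that at ωB97M-V/def2-TZVP by 7.2 kcal/mol; this step is one of the 41 steps counted.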